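Which bonds have to change when this chlorinated five-membered ring gives off carbon monoxide, and how far does its barrier depend on the kind of calculation?

Start with the bonds that have to be made and broken, and read their labels off the reaction as drawn: `Cl[C:4]1=[C:3](Cl)[C:6](=[O:8])[C:7](=[O:5])[O:10]1>>[O+:5]#[C-:7].Cl[C:4](=[O:10])[C:3](Cl)=[C:6]=[O:8]`. As drawn, from left to right, this step is a loss of carbon monoxide from a furan-2,3-dione to an alpha-oxoketene. Two bonds break, O10-C7 and C7-C6, and both of them end at C7. No pair of atoms that is unbonded on the left becomes bonded on the right, so every other change is a change of bond order between atoms already joined.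

Now look at the reactant. Its ring has five atoms, which run C4, C3, C6, C7 and O10 around the ring. C4 and C3 share the ring's one carbon-carbon double bond, and each of them bears a chlorine atom. C6 and C7 are neighbours, and each carries a carbonyl oxygen, O8 on C6 and O5 on C7. O10 is the ring oxygen, bonded to C4 on one side and to C7 on the other.

C7 departs with O5 as carbon monoxide. C7-O5 rises to a triple bond, with a formal negative charge on C7 and a formal positive charge on O5. The other product is an open chain of C4, C3 and C6. O10-C4 rises to a double bond, C3-C4 drops to a single bond, and C6-C3 rises to a double bond. C4 now bears its chlorine and O10 as a carbonyl oxygen, C3 keeps its chlorine, and C6 has two double bonds, one to C3 and one to O8.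

Both barriers are electronic energies in the gas phase, counted from the reactant at its lowest located minimum, on geometries from B3LYP-D3(BJ)/def2-SVP. At B3LYP-D3(BJ)/def2-SVP this step's barrier is 21.6 kcal/mol, at ωB97M-V/def2-TZVP 22.4 kcal/mol: a move by +0.8 kcal/mol. Its class, 219 steps computed alike, has a median of -0.5 kcal/mol for that change, with eight of ten from -2.4 kcal/mol to +0.3 kcal/mol: this step lies over the upper end of that span. Between B3LYP-D3(BJ)/def2-SVP and ωB97M-V/def2-TZVP the class's median move is small, -0.5 kcal/mol: on a next step of this class computed alike it is the allowance that counts: 1.9 kcal/mol around the barrier at B3LYP-D3(BJ)/def2-SVP with the median added, as in eight of ten or more of these steps. For this step too the sum came within the allowance: 21.1 kcal/mol, 1.3 kcal/mol from its barrier at ωB97M-V/def2-TZVP.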